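How much does the barrier of this step depend on the level of theory?

Good question; let us begin with the structures. The reaction as drawn is `[H]/[N:9]=[C:8](\O)[C:6]#N>>[H]/[O+]=[C-:8]/[NH:9][C:6]#N`. On the left, C8 carries a hydroxyl group, the cyano group through C6, and a double bond to N9, and N9 carries one hydrogen. On the right, the cyano group stands on N9, which keeps its hydrogen. C8 now holds the oxygen and N9, with a formal negative charge on C8 and a formal positive charge on the oxygen. So the bond changes can be read off: N9-C6 forms, C8-C6 breaks, C8-N9 drops to a single bond, and the bond from C8 to the oxygen rises to a double bond. The cyano group passes from C8 to its neighbour N9, and at the saddle point the reacting atoms C6, C8 and N9 form a ring of three atoms.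

The saddle point and the minima on both sides were optimised at B3LYP-D3(BJ)/def2-SVP. Each other level, M06-2X/def2-TZVP and then ωB97M-V/def2-TZVP, is a single point on those structures. What is the barrier at each level? What reaction energy does each level give? And how large is the shift against the geometry's own level?

Start with the barriers. Unless something else is named, an energy here is an electronic energy at B3LYP-D3(BJ)/def2-SVP in the gas phase, and a barrier is counted from the minimum at the reactant end of the path. For this cyano shift the calculation arrives at a barrier of 74.2 kcal/mol in electronic energy above the minimum at the reactant end of the path at B3LYP-D3(BJ)/def2-SVP in the gas phase. The first single point comes to a barrier of 76.2 kcal/mol in electronic energy above the minimum at the reactant end of the path at M06-2X/def2-TZVP//B3LYP-D3(BJ)/def2-SVP in the gas phase. The second single point yields a barrier of 77.3 kcal/mol in electronic energy above the minimum at the reactant end of the path at ωB97M-V/def2-TZVP//B3LYP-D3(BJ)/def2-SVP in the gas phase.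

Now the two ends of the path. The geometry's own level has a reaction energy of 30.9 kcal/mol in electronic energy between the minima at the two ends of the path at B3LYP-D3(BJ)/def2-SVP in the gas phase. The first single point has a reaction energy of 30.0 kcal/mol in electronic energy between the minima at the two ends of the path at M06-2X/def2-TZVP//B3LYP-D3(BJ)/def2-SVP in the gas phase, and the second has a reaction energy of 30.0 kcal/mol in electronic energy between the minima at the two ends of the path at ωB97M-V/def2-TZVP//B3LYP-D3(BJ)/def2-SVP in the gas phase.

That leaves the shifts of the barrier, taken in the same order of levels. In electronic energy in the gas phase, the change from B3LYP-D3(BJ)/def2-SVP to M06-2X/def2-TZVP//B3LYP-D3(BJ)/def2-SVP raises the barrier, counted from the minimum at the reactant end of the path, by 2.0 kcal/mol. For the second single point, in electronic energy in the gas phase, the change from B3LYP-D3(BJ)/def2-SVP to ωB97M-V/def2-TZVP//B3LYP-D3(BJ)/def2-SVP raises the barrier, counted from the minimum at the reactant end of the path, by 3.1 kcal/mol.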